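Look at the reaction as drawn, `c1n[cH:9][n:4][n:2][cH:6]1.C[Si](C)(C)C[C:5]#[CH:7]>>C[Si](C)(C)C[c:5]1[cH:6]cn[cH:9][cH:7]1.[N:2]#[N:4]`, and begin at the reacting atoms. C6, C9 and C7 each carry one hydrogen, and C5 carries a methylene group that bears the trimethylsilyl group. As drawn, from left to right, this step is a Diels-Alder reaction of a triazine or pyridazine with an alkyne in which dinitrogen leaves in the same kinetic step. From the saddle point the path followed at this level leads down to the aromatic ring and dinitrogen and passes the bicyclic adduct's geometry without stopping at a minimum.

What are you looking at on the left? One molecule is a triazine, a six-membered ring with three nitrogens. N2 and N4 are bonded to each other. C6 has N2 and the unlabelled ring carbon as its ring neighbours, while C9 has N4 and the unlabelled ring nitrogen. The other molecule is a terminal alkyne, with its triple bond between C5 and C7.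

And on the right? You find two molecules. One is dinitrogen, with N2 and N4 joined by a triple bond. The other is a pyridine, a six-membered ring with one nitrogen, and its trimethylsilylmethyl group stands on C5, opposite that nitrogen.

Which bonds are new? C6-C5 and C9-C7 form. Which are gone? C6-N2 and N4-C9 break.

All energies are electronic energies in the gas phase; both levels are run on one set of geometries, from B3LYP-D3(BJ)/def2-SVP; each reaction energy is taken between the separate, relaxed molecules of the two sides. The reaction energy of this step is -99.4 kcal/mol at M06-2X/def2-TZVP, -100.9 kcal/mol at ωB97M-V/def2-TZVP; that is a shift of -1.5 kcal/mol. Among the 156 steps counted for this class, the same change of level shifts the reaction energy by -1.3 kcal/mol in the median, by -2.0 kcal/mol to -0.8 kcal/mol in eight of ten; among those counted, this step lies inside that span. On a further step of the class, the estimate of the reaction energy at ωB97M-V/def2-TZVP is the value at M06-2X/def2-TZVP less 1.3 kcal/mol; the margin is 0.7 kcal/mol, that span's farthest reach from its median; the margin tells how well the one level can stand in for the other in this class, not how accurate either is. This step by the rule: -99.4 kcal/mol less 1.3 kcal/mol comes to -100.7 kcal/mol; the calculation at ωB97M-V/def2-TZVP has -100.9 kcal/mol, a gap of 0.2 kcal/mol, inside the margin.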